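`CC[N:3]=[N+:7]=[N-:4].C[C:8]1=[C:1](C)C(=O)OC1=O`

N3-C8 and N4-C1 are the two bonds to make, and N3-N7 and C8-C1 are the two double bonds to give up, in `CC[N:3]=[N+:7]=[N-:4].C[C:8]1=[C:1](C)C(=O)OC1=O>>CC[N:3]1[N:7]=[N:4][C@:1]2(C)C(=O)OC(=O)[C@:8]12C`. As drawn, from left to right, this step is a 1,3-dipolar cycloaddition of an azide to an alkene.

The azide is ethyl azide, `CC[N:3]=[N+:7]=[N-:4]`. Its three nitrogens form a chain: N3 carries the ethyl group, N7 is the middle atom with a formal plus charge, and N4 is the end atom with a formal minus charge. The alkene is dimethylmaleic anhydride, `C[C:8]1=[C:1](C)C(=O)OC1=O`, a five-membered ring of four carbons and one oxygen. C8 and C1 are the two ring carbons joined by the double bond. Each of them carries a methyl group and a carbonyl carbon of the ring, and those two carbonyl carbons are linked through the ring oxygen. Neither alkene carbon carries a hydrogen.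

N3-C8 forms between the nitrogen with the ethyl group and C8, and N4-C1 forms between the end nitrogen and C1. N3-N7 drops to a single bond, and C8-C1 drops to a single bond. N7-N4 is drawn as a double bond on both sides of the arrow, and the formal charges on N7 and N4 are gone from the drawing of the product. The two carbonyl groups and the ring oxygen keep their bonds as drawn.

The product, `CC[N:3]1[N:7]=[N:4][C@:1]2(C)C(=O)OC(=O)[C@:8]12C`, has a new five-membered ring of N3, N7, N4, C1 and C8, fused to the anhydride ring along C8-C1. N3 now bears the ethyl group and two ring neighbours, and C1 and C8 each bear four single-bonded neighbours, a methyl group among them.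

Both barriers are electronic energies in the gas phase, counted from the separated molecules, on geometries from B3LYP-D3(BJ)/def2-SVP. 11.0 kcal/mol at B3LYP-D3(BJ)/def2-SVP, 16.8 kcal/mol at ωB97M-V/def2-TZVP: this step's barrier moves by +5.8 kcal/mol between the two. In its class, 443 steps computed alike, the same change comes to +6.3 kcal/mol in the median and to between +5.4 kcal/mol and +7.2 kcal/mol in eight of ten: this step lies inside that span. The barrier at B3LYP-D3(BJ)/def2-SVP with the class's median added came within 0.9 kcal/mol of the barrier at ωB97M-V/def2-TZVP in eight of ten or more of these steps: allow for as much on a next step of the class. For this step the sum is 17.3 kcal/mol and the barrier at ωB97M-V/def2-TZVP 16.8 kcal/mol: 0.5 kcal/mol apart, within the allowance.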